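The acetyl group of `CC(=O)[CH:8]=[N+:4]=[N-:1]` sits directly on C8, the carbon end of the diazo unit, and C8 also bears one hydrogen. N4 is the nitrogen bonded to C8, and N1 is the terminal nitrogen. In `C[C:3]1=[C:6](C)C(=O)OC1=O` the ring double bond joins C3 and C6. Each of these two carbons bears one methyl group and one carbonyl carbon of the anhydride. The ring has five members, with the ring oxygen bridging the two carbonyl carbons.

The whole change is `CC(=O)[CH:8]=[N+:4]=[N-:1].C[C:3]1=[C:6](C)C(=O)OC1=O>>CC(=O)[C@@H:8]1[N:4]=[N:1][C@:6]2(C)C(=O)OC(=O)[C@:3]12C`. C8-C3 and N1-C6 are the two bonds that form. C3-C6 drops to a single bond, and C8-N4 drops to a single bond. The atoms C8, N4, N1, C6 and C3 make up the new five-membered ring of the product. Both paths make these same bonds, and the fork lies in the configuration at C8. Path 1 ends in `CC(=O)[C@H:8]1[N:4]=[N:1][C@:6]2(C)C(=O)OC(=O)[C@:3]12C` and path 2 ends in `CC(=O)[C@@H:8]1[N:4]=[N:1][C@:6]2(C)C(=O)OC(=O)[C@:3]12C`, and the two structures are drawn alike at C3 and C6. On both paths the reacting atoms form a ring of five atoms at the transition state, and a carbonyl group is s-cis to the reacting double bond beside it.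

The forecaster reasoned that the acetyl carbonyl on path 2 would lie over the anhydride carbonyls and gain a stabilising interaction. The forecaster judged that the flat anhydride ring would keep any cost of that approach small. It thought that the acetyl group on path 1 would have to pass over the two methyl groups on C3 and C6 at a real price in energy. The forecaster expected that path 2 would have the lower barrier by a clear margin.

What follows is electronic energy at ωB97M-V/def2-TZVP on geometries from B3LYP-D3(BJ)/def2-SVP in the gas phase wherever nothing else is named, with each barrier counted from the separated molecules. The blind forecast that path 2 would have the lower barrier does not hold: the barrier in electronic energy above the separated molecules at ωB97M-V/def2-TZVP//B3LYP-D3(BJ)/def2-SVP in the gas phase on path 1, 19.1 kcal/mol, is lower than that on path 2, 20.4 kcal/mol. On the size of the gap, the blind forecast of 1.5 kcal/mol for the gap by which path 2 would lie below the other, both barriers taken in electronic energy above the separated molecules at ωB97M-V/def2-TZVP//B3LYP-D3(BJ)/def2-SVP in the gas phase, came out 2.8 kcal/mol too large.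

Between the two saddle points, the barrier in electronic energy above the separated molecules at ωB97M-V/def2-TZVP//B3LYP-D3(BJ)/def2-SVP in the gas phase of path 1 lies 1.3 kcal/mol below that of path 2. Path 1 is favoured over path 2, of the paths computed.

How do the two transition states compare once the changes in the bonds are followed? By bond order is meant the Wiberg bond order in the IAO basis, by charge the IAO charge, at B3LYP-D3(BJ)/def2-SVP. Beginning with what the paths share, the two paths are about the same in the mean share of their change in bond order that the two forming bonds have made, the charge on C8, the charge on N1, the charge on C3 and the charge on C6, all at the transition state. The transition state is central in both paths.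

The next question is the balance between the two forming bonds, C8-C3 and N1-C6. The synchronicity at the transition state of path 1, 0.98, is larger than that at the transition state of path 2, 0.90. At the transition state of path 1, C8-C3 and N1-C6 are about equally far along.

Now the products of the two paths, which carry the same bonds and differ in configuration at C8. The reaction energy in electronic energy between the separate, relaxed molecules of the two sides at ωB97M-V/def2-TZVP//B3LYP-D3(BJ)/def2-SVP in the gas phase on path 2, -19.9 kcal/mol, and that on path 1, -20.4 kcal/mol, are about the same.

The same two transition states can also be read at the level of their geometries. The barrier in electronic energy above the separated molecules at B3LYP-D3(BJ)/def2-SVP in the gas phase on path 2, 15.9 kcal/mol, is higher than that on path 1, 14.6 kcal/mol.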